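`C[C:5](C)=[CH2:6].CN(O)[C:7](=[O:2])[OH:8]`

The forecaster thought of an acid adding across a carbon-carbon double bond in one motion. H8 would leave O8 for the terminal carbon C6, and O2 would close onto the substituted carbon C5. The electrons should shift around a ring of atoms in a single sweep.

What do the drawn structures themselves fix? Partner A is `CN(O)[C:7](=[O:2])[OH:8]`, which bears H8, O2, C7 and O8, and partner B is `[CH2:6]=[C:5](C)C`, which bears C5 and C6. In partner B, C5 carries two methyl groups and C6 is a methylene end, and a double bond joins the two. In partner A, C7 carries O2 as a carbonyl oxygen, O8 with H8 on it, and a nitrogen that bears a methyl group and a hydroxyl group. Two bonds form, C6-H8 and C5-O2, and one breaks, O8-H8. C5-C6 drops to a single bond, C7-O2 drops to a single bond, and C7-O8 rises to a double bond. Six atoms make up the ring at the transition state: C5, C6, H8, O8, C7 and O2.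

How high should the climb be? The forecaster argued that the two methyl groups on C5 would ease it. The forecaster reasoned that a neutral acid adding to an alkene would still need heavy distortion. It reasoned that the double bond and the oxygen-hydrogen bond would have to give way before the new bonds were well formed. The forecaster concluded that the distortion would outweigh the help from the methyl groups, and it guessed a figure for the barrier on that balance.

What should the transition state look like? The forecaster expected the transfer of H8 to be roughly halfway there. It guessed a length for O8-H8 and a length for C6-H8 to go with that. The forecaster concluded that the transition state would be central.

What kind of saddle point does the calculation reach? The optimised structure has a single imaginary frequency of 900i cm-1, and the path runs in one stage. In that mode, O8-H8 makes up 54% of the stretching of the three forming and breaking bonds in the imaginary mode, and C6-H8 makes up 44% of the stretching of the three forming and breaking bonds in the imaginary mode. For the carbon-oxygen bond, C5-O2 makes up 2% of the stretching of the three forming and breaking bonds in the imaginary mode. Along the path O8-H8 and C6-H8 change together.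

Where does H8 stand at that point? The breaking bond starts with O8-H8 measuring 0.98 Å at the reactant end of the path. Next comes O8-H8 measuring 1.36 Å at the transition state; the forecast of 1.22 Å for O8-H8 came out 0.14 Å too short. On the receiving side stands C6-H8 measuring 1.27 Å; the forecast of 1.38 Å for C6-H8 came out 0.11 Å too long. The path ends with C6-H8 measuring 1.10 Å at the product end of the path. For the new bond to oxygen, the optimised geometry has C5-O2 measuring 2.21 Å at the transition state, and the path ends with C5-O2 measuring 1.47 Å at the product end of the path.

A second measure comes in here, and the bond orders are of Wiberg's kind, in the IAO basis and the charges are IAO charges, at B3LYP-D3(BJ)/def2-SVP. How far has each bond come? C6-H8 stands at 53% of its change in bond order at the transition state, and O8-H8 stands at 60% of its change in bond order. C5-O2 stands at 25% of its change in bond order. On average the three forming and breaking bonds stand at 46% of their change in bond order, and the structure has a synchronicity of 0.77 at the transition state. The blind forecast that the transition state would be central holds: this is a central transition state. Among the bonds, at the transition state, C6-H8 is further along than C5-O2, and at the transition state, C5-O2 is less advanced than O8-H8. Around C7 stand a C7-O8 bond order of 1.29 at the transition state and a C7-O2 bond order of 1.41. The old double bond shows a C5-C6 bond order of 1.33.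

Which way has charge moved between the two molecules? Partner B has given up 0.26 e of charge at the transition state, and partner A has taken up 0.26 e of charge at the transition state. The migrating hydrogen goes from 0.35 e on H8 at the reactant end of the path to 0.27 e on H8 at the transition state. The receiving carbon goes from -0.34 e on C6 at the reactant end of the path to -0.45 e on C6 at the transition state.

How high is the climb, then? For this last question, the level is ωB97M-V/def2-TZVP//B3LYP-D3(BJ)/def2-SVP in the gas phase and the energies are given in electronic energy, unless something else is named; a barrier is counted from the separated molecules. The price of reaching the right shape comes next: the electronic distortion energy of partner A at B3LYP-D3(BJ)/def2-SVP in the gas phase, 47.8 kcal/mol, is larger than that of partner B, 13.2 kcal/mol. Against that stands an electronic interaction energy of -44.4 kcal/mol between the two distorted partners at the transition state at B3LYP-D3(BJ)/def2-SVP in the gas phase. The 47.8 kcal/mol of electronic energy to distort partner A, the 13.2 kcal/mol of electronic energy to distort partner B and the electronic interaction energy of -44.4 kcal/mol between them add up to the barrier of 16.6 kcal/mol in electronic energy above the separated molecules at B3LYP-D3(BJ)/def2-SVP in the gas phase. The step faces a barrier in electronic energy above the separated molecules at ωB97M-V/def2-TZVP//B3LYP-D3(BJ)/def2-SVP in the gas phase that comes to 23.2 kcal/mol, and the blind forecast of 34.0 kcal/mol for the barrier in electronic energy above the separated molecules at ωB97M-V/def2-TZVP//B3LYP-D3(BJ)/def2-SVP in the gas phase came out 10.8 kcal/mol too high.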